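This case pairs a three-atom unit with a terminal alkyne, and the groups around the reacting atoms can be read directly from the drawing: `[CH2:7]=[NH+:3][CH2-:5].c1coc(C[C:6]#[CH:9])n1>>c1coc(C[C:6]2=[CH:9][CH2:7][NH:3][CH2:5]2)n1`. In the three-atom unit, N3 stands in the middle, bears one hydrogen and carries the formal positive charge. It is joined to C7 by a double bond and to C5 by a single bond. C5 carries the formal negative charge. Both C7 and C5 are methylene ends, with only hydrogens besides N3 as substituents. In the alkyne, C9 bears one hydrogen. C6 bears a methylene group, and that group links it to an oxazole ring through the ring carbon between oxygen and nitrogen.

Two bonds form, C7-C9 and C5-C6, and they close a ring of five atoms: C7, N3, C5, C6 and C9. In the same step C7-N3 drops to a single bond. C6-C9 is drawn triple on the left of the arrow and double on the right. N3-C5 is drawn single on both sides. On the right, N3 keeps its hydrogen, and neither N3 nor C5 carries a formal charge. The oxazole ring and the methylene link appear unchanged on both sides of the arrow.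

The step drawn here, read from left to right, is a 1,3-dipolar cycloaddition of an azomethine ylide to an alkyne.

The drawing leaves open where the transition state lies, how high it stands and how far the bond changes have come there. These are matters for the calculation. Throughout this discussion, energies are given in electronic energy at B3LYP-D3(BJ)/def2-SVP in the gas phase and a barrier is counted from the complex of the two partners, unless something else is named. Likewise, bond orders are Wiberg bond orders in the IAO basis. The path runs in one stage.

Where on that path does the transition state lie? The transition state lies at 30% of the stretch of the path in which the bonds change. The pairs to watch are C7 with C9 and C5 with C6: once 30% of the stretch of the path in which the bonds change lies behind, the electronic energy at B3LYP-D3(BJ)/def2-SVP in the gas phase has come to 10.1 kcal/mol above the complex of the two partners; C7-C9 measures 2.55 Å (bond order 0.20), C5-C6 measures 2.50 Å (0.19).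

How high is this barrier? The calculation gives a 10.1 kcal/mol barrier above the complex of the two partners, in electronic energy at B3LYP-D3(BJ)/def2-SVP in the gas phase. Beside it stands an 8.9 kcal/mol barrier above the complex of the two partners, in electronic energy at ωB97M-V/def2-TZVP//B3LYP-D3(BJ)/def2-SVP in the gas phase.

How far have the bond changes come at the transition state? Judged by how far the bond changes have come at the transition state, 19% on average (under 40% early, over 60% late), the transition state is early; the per cent of the stretch says where it lies on the way, which is another measure.

The same pairs, C7 with C9 and C5 with C6, are then read again: once 77% of the stretch of the path in which the bonds change lies behind, the electronic energy at B3LYP-D3(BJ)/def2-SVP in the gas phase has come to 28.7 kcal/mol below the complex of the two partners; C7-C9 measures 1.96 Å (bond order 0.80), C5-C6 measures 1.85 Å (0.82).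

At 77% of that stretch the path is not yet at its end: the energy there lies 43.9 kcal/mol above the minimum at the product end of the path. The step carries a -72.6 kcal/mol reaction energy between the minima at the two ends of the path, in electronic energy at B3LYP-D3(BJ)/def2-SVP in the gas phase.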